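The hydrogen member: `CN1[CH2:4][CH:6]=[CH:1][CH2:5]1>>Cn1[cH:4][cH:6][cH:1][cH:5]1.[H][H]`. The benzyl member: `CN1[CH2:4][CH:6]=[C:1](Cc2ccccc2)[CH2:5]1>>Cn1[cH:4][cH:6][c:1](Cc2ccccc2)[cH:5]1.[H][H]`. As drawn, from left to right, either reaction is a loss of dihydrogen from a five-membered ring (a 1,4-elimination across the ring).

Both reactions start from the same core, a five-membered ring of one nitrogen and four carbons, with a methyl group on the nitrogen and a double bond between C6 and C1. The nitrogen is bonded to C4 and C5, two saturated ring carbons; C4 is joined to C6, and C5 to C1. As a bench chemist draws it, C4 carries H4 and C5 carries H5, and those two hydrogens come off as one molecule. The H4-C4 and C5-H5 bonds break, and the H4-H5 bond forms. Inside the ring, C4-C6 and C1-C5 each rise to a double bond, while C6-C1 drops to a single bond. The one change between the members is the group on C1: a plain hydrogen atom in the hydrogen member, and in the benzyl member a benzyl group, a methylene carrying a phenyl ring. That group sits on a carbon of the ring double bond, directly next to C5, which loses H5, and two bonds away from C4 by way of C6. The products are dihydrogen and a pyrrole ring, with the methyl group still on nitrogen and the group on C1 still in place.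

Either member's barrier starts from the reactant at its lowest located minimum; which barrier is the lower is said only for gaps over 1.0 kcal/mol; no structure is optimised anew for the other kind of energy: geometries and harmonic frequencies are those of B3LYP-D3(BJ)/def2-SVP; the barriers are given at B3LYP-D3(BJ)/def2-SVP, in the gas phase, all of them; the free energies are for 298.15 K, each molecule taken as an ideal gas at 1 atm. The barriers in electronic energy are 45.2 kcal/mol for the hydrogen member and 46.2 kcal/mol for the benzyl member: 1.0 kcal/mol apart, and so too close to call. The hydrogen member's barrier stands at 41.3 kcal/mol and the benzyl member's at 42.4 kcal/mol in free energy; the hydrogen member's is the lower by 1.1 kcal/mol. Going from electronic energy to free energy, the barrier of the hydrogen member moves by -3.9 kcal/mol, that of the benzyl member by -3.8 kcal/mol; the benzyl member's barrier less the hydrogen member's makes a gap of +1.0 kcal/mol before the change and of +1.1 kcal/mol after, a move of 0.1 kcal/mol. Taking the counted pairs of the class together, 213 pairs of 178 reactions, by size, the median move is 4.1 kcal/mol for a barrier and 0.3 kcal/mol for a gap, and eight gaps of ten move by 0.6 kcal/mol or less; 60 of the pairs have a gap that is called in electronic energy: in free energy the order is kept in 41 of these, turned round in none and too close to call in 19; this pair is one of those counted. For a further pair of this class, the estimate of the gap in free energy is the gap in electronic energy, to within 0.6 kcal/mol in eight cases of ten; against a gap's 0.3 kcal/mol, a barrier's own median move is 4.1 kcal/mol: twice as much or more; the 0.6 kcal/mol comes from the spread of the gaps' moves and says nothing of the error of the harmonic treatment. Here the gap moves by 0.1 kcal/mol, which is within the allowance of 0.6 kcal/mol; and an order that cannot be called in electronic energy is called in free energy: the lower barrier is the hydrogen member's.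

How often such an estimate holds was counted on some computed cases of the class; for further cases it may hold less often.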